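The moving part is a single bond between aromatic rings, and I start there. The step, each time, is the passage of two joined aromatic rings through one plane. I keep that motion in mind and take my drawings in turn. The structures and energies were obtained with OrbMol v2 (a neural network potential). My first drawing is `c1c[nH]c(=O)c2[c:7]1[c:4](-[c:8]1[c:5](ccc(CS(C)(=O)=O)[cH:6]1)[NH:1]CC1CC1)[cH:2]n2C`, case A. I follow the bond C8-C4. C8 sits in a benzene ring. C4 sits in a pyrrole ring with a methyl group on its nitrogen and a fused pyridone ring. The nitrogen on C5 carries H1 and a cyclopropylmethyl group. Next to the axis of case A, C7 belongs to a fused ring, C2 bears a hydrogen, C5 bears a nitrogen substituent and C6 bears a hydrogen. Which atoms meet as the rings pass? In the flat form of case A C5 lines up with C2, and C6 with C7. Before the turn the angle between the two ring planes of case A is about 45°, at the transition state 1°, after the turn about 50°.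

Next I draw `CNC(=O)c1c2[cH:15][c:9]([c:11](cc2oc1-c1ccc(F)cc1)[N:12](S(=O)(C)=O)C)-[c:16]1[cH:13]c2c(n(Cc3ccc(F)cc3)nnc2c[c:10]1C)=O`, case B. I follow C9-C16 here. C9 sits in the benzene part of a benzofuran. C16 sits in the benzene part of a benzotriazinone, and a fluorobenzyl group hangs from a nitrogen of that ring system. Around C9-C16 of case B, C15 bears a hydrogen, C11 bears a nitrogen substituent, C13 bears a hydrogen and C10 bears a methyl group. N12 carries a methyl group and a methylsulfonyl group. The group joined through C11-N12 of case B turns as well. At the saddle point C11 of case B faces C13 and C15 faces C10. Before the turn the twist of one ring against the other of case B is about 65°, at the saddle point 1°, after the turn about 60°.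

Last I draw `[cH:17]1nn2[c:20]([c:21]1-[c:24]1[c:19]([CH3:23])cc(C#N)c[cH:22]1)C[C@@H](Oc1cnccn1)C2`, case C. I follow C24-C21. C24 sits in a benzene ring with a cyano group. C21 sits in a pyrazole ring fused to a saturated ring, and that saturated ring holds a pyrazinyloxy group. Next to the axis of case C, C20 belongs to a fused ring, C17 bears a hydrogen, C19 bears a methyl group and C22 bears a hydrogen. At the saddle point C19 of case C faces C17 and C22 faces C20. The twist of one ring against the other of case C moves from about 45° through 3° at the saddle to about 40°.

I have every edge in front of me now. How do the barriers rank? The potential was built to copy ωB97M-V/def2-TZVPD. I turn to the numbers. Counting starts at the starting minimum, in gas-phase electronic energy. I read a climb of 7.3 kcal/mol to the saddle point for case A. The next drawing gives a 16.1 kcal/mol barrier for case B. Then I note a climb of 1.9 kcal/mol to the saddle point for case C. A single starting conformer stands behind each barrier. I line the values up. Ranked by rising barrier: case C, case A, case B. I look back over the drawings and see a sulfone, a benzofuran and a pyrazine on the outer parts. The molecules differ in more than the groups beside the axis. Now I go to the contacts. At the transition state, where C5 of case A meets C2, H1···H2 is down to 1.88 Å. Where C11 of case B passes C13, N12···H13 closes to 2.00 Å at the saddle point. On the edge where C19 of case C faces C17, the closest contact at the saddle point is H23···H17 at 2.13 Å. I finish with the end of each path. The step of case A ends 1.3 kcal/mol above its start. The second minimum of case B sits 1.3 kcal/mol above the first. The end minus the start of case C comes to 0.0 kcal/mol, and the two count as level. A single transition state was found in each molecule, and more may exist.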